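`C=C/[CH:4]=[CH:9]\[CH:1]=[CH:5]/[CH2:6]C(F)(F)F>>C=C[CH2:4]/[CH:9]=[CH:1]\[CH:5]=[CH:6]\C(F)(F)F`

`C=C/[CH:4]=[CH:9]\[CH:1]=[CH:5]/[CH2:6]c1ccc(Cl)cc1>>C=C[CH2:4]/[CH:9]=[CH:1]\[CH:5]=[CH:6]\c1ccc(Cl)cc1`

Each of the two reactions drawn here, read from left to right, is a [1,5]-sigmatropic hydrogen shift.

Both the trifluoromethyl member and the 4-chlorophenyl member start from an open chain of seven carbon atoms that holds three conjugated double bonds. A vinyl group stands on C4, C4 is double-bonded to C9, C9 is singly bonded to C1, C1 is double-bonded to C5, and C5 is singly bonded to C6, a methylene carbon that carries H6. In both reactions H6 passes from C6 to C4. H6-C4 forms and H6-C6 breaks. C6-C5 rises to a double bond, and C1-C9 rises to a double bond. C5-C1 drops to a single bond, and C9-C4 drops to a single bond. One group differs between the two members, and it sits on C6, the carbon whose bond to H6 breaks: a trifluoromethyl group in the trifluoromethyl member, a 4-chlorophenyl group in the 4-chlorophenyl member. That group stays bonded to C6 on both sides of the arrow. Each product has C4 as a methylene carbon between the vinyl group and a conjugated diene spanning C9, C1, C5 and C6, with the varied group at the C6 end of that diene.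

Which barrier is the lower is said only for gaps over 1.0 kcal/mol; both media use one set of geometries, optimised in the gas phase; for either member a barrier is the height above the reactant at its lowest located minimum; the barriers are given in electronic energy, all of them at B3LYP-D3(BJ)/def2-SVP.

In the gas phase one finds a barrier of 40.3 kcal/mol for the trifluoromethyl member and of 35.9 kcal/mol for the 4-chlorophenyl member: the two lie 4.4 kcal/mol apart, and the 4-chlorophenyl member has the lower barrier.

In a conductor-like polarizable continuum model of toluene, the trifluoromethyl member has a barrier of 41.0 kcal/mol and the 4-chlorophenyl member one of 36.4 kcal/mol: the two lie 4.6 kcal/mol apart, and the 4-chlorophenyl member has the lower barrier.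

The trifluoromethyl member's barrier moves by +0.7 kcal/mol from the gas phase to the conductor-like model of toluene, the 4-chlorophenyl member's by +0.5 kcal/mol; with its sign, as the 4-chlorophenyl member's barrier less the trifluoromethyl member's, the gap reads -4.4 kcal/mol and then -4.6 kcal/mol: a move of 0.2 kcal/mol.

Across 155 counted pairs of 114 reactions in this class, 0.2 kcal/mol is the median size of a barrier's move and 0.1 kcal/mol that of a gap's; eight of ten gaps move by 0.3 kcal/mol or less; where the gap is called in the gas phase, in 61 pairs, the order holds in the conductor-like model of toluene in 59, turns in none and is too close to call in 2; the count takes in this pair too.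

With a further pair of the class in view, what the gap is in the gas phase serves as the estimate in the conductor-like model of toluene, and eight of ten stay within 0.3 kcal/mol of that; a barrier by itself moves by 0.2 kcal/mol in the median, at least twice as far as a gap (0.1 kcal/mol); these numbers leave aside how near the continuum model comes to the truth.

Worked on this pair: a move of 0.2 kcal/mol, within the allowance of 0.3 kcal/mol; and the order stands: the lower barrier is the 4-chlorophenyl member's in the gas phase and in the conductor-like model of toluene.

How often such an estimate holds was counted on some computed cases of the class; for further cases it may hold less often.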